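Read as drawn, the first molecule, `C/[N:3]=[N+:1](\C)[N-:2]C(=O)C(F)(F)F`, has a chain of three nitrogens at its reacting end. The terminal atom N3 carries a methyl group and is doubly bonded to the central atom N1, which carries a second methyl group and the formal positive charge. The other terminal atom, N2, is singly bonded to N1 and holds the formal negative charge. It also carries a trifluoroacetyl group: the carbonyl carbon is attached directly to N2, and a trifluoromethyl group stands on that carbonyl carbon. The two ends of the chain are different, one bearing a methyl group and the other an acyl group.

The second molecule, `C[C:8]#[C:4]C`, is a chain of four carbons with a triple bond at its centre, between C8 and C4. Each of these two atoms carries one methyl group, and the two ends of the triple bond are alike in substitution.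

The reaction, `C/[N:3]=[N+:1](\C)[N-:2]C(=O)C(F)(F)F.C[C:8]#[C:4]C>>C[N:3]1[N:1](C)[N:2](C(=O)C(F)(F)F)[C:4](C)=[C:8]1C`, joins the ends of the nitrogen chain to the two carbons of the triple bond. The new bonds N3-C8 and N2-C4 form, N3-N1 drops to a single bond, and C8-C4 goes from a triple to a double bond. As drawn, no link between two atoms is cut.

The product, `C[N:3]1[N:1](C)[N:2](C(=O)C(F)(F)F)[C:4](C)=[C:8]1C`, is a neutral ring of five atoms: three nitrogens in a row and two carbons joined by a double bond. Every group stays on the atom that carried it. N3 and N1 keep their methyl groups, and N2 keeps the trifluoroacetyl group, whose trifluoromethyl group stands outside the ring. C4 and C8 each keep a methyl group, with C4 bonded to the acylated N2 and C8 bonded to the methylated N3.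

As drawn, this reaction is a 1,3-dipolar cycloaddition of an azimine to an alkyne; a card of that class is counted over 36 such reactions that we have computed ourselves, each with a path that joins its two ends; all of them pair an azimine with an internal alkyne or ethyne. A barrier counts from the separated molecules; all energies are electronic, at ωB97M-V/def2-TZVP//B3LYP-D3(BJ)/def2-SVP in the gas phase. The card's median barrier is 13.7 kcal/mol, and eight of ten of its barriers lie between 8.0 kcal/mol and 21.5 kcal/mol. Tried on its own members, each left out in turn, the median of the others misses the calculated barrier by 3.5 kcal/mol on the mean; 53% of these estimates lie within two kcal/mol. For this reaction the estimate, the median of the other members, is 13.5 kcal/mol. Its calculated barrier is 14.2 kcal/mol. This barrier lies inside the span in which eight of ten of the card's barriers lie. The estimate missed by 0.7 kcal/mol, too low; that is smaller than the card's mean error of 3.5 kcal/mol. At the saddle point, for N3-C8 the card's middle eight tenths run from 2.08 Å to 2.20 Å, the card's estimate is 2.16 Å, the calculated length 2.14 Å; for N2-C4 the card's middle eight tenths run from 2.12 Å to 2.22 Å, the card's estimate is 2.19 Å, the calculated length 2.20 Å. The saddle point is early, judged by how far the bond changes have come.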